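The forecaster pictured a cyclic fragmentation as soon as the structures were laid side by side. The reactant is `[H]/N=C/C(=C)CN`, written with labels as `[H]/N=[CH:5]/[C:3](=C)[CH2:9][NH2:6]`. Its products are `[CH2:9]=[NH:6]`, `C=[C:3]=[C:5]=N` and `[H][H]`. As drawn, the bonds C5-H5, C9-C3 and N6-H6 break, and H6-H5 forms. The atoms H5, C5, C3, C9, N6 and H6 make up the reacting set.

The forecaster reasoned that three sigma bonds would be given up at once against a single strong new one. It reasoned that the products would offer no special stabilisation in return, and that the run of consecutive double bonds in one fragment would be costly. The barrier was therefore expected to lie above that of an ordinary hydrogen transfer. On geometry, the forecaster thought that the amine nitrogen would release its hydrogen readily, and that the hydrogen on the imine carbon would be the less willing partner. The bond from nitrogen to hydrogen should then be stretched at the saddle point, while the bond between the two hydrogens should already be largely made. The forecaster argued that the growing hydrogen molecule would be what keeps the cyclic array in place. The distance between the two hydrogens was expected to be somewhat beyond that of the free molecule. The forecaster judged that partly made and partly broken bonds would balance, and that the transition state would be central.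

The account now turns to the optimised structures, beginning with geometry. At the saddle point the reacting atoms form a ring of six, and the vibrational analysis there has a single imaginary frequency of 840i cm-1. The new bond between the hydrogens comes out with H6-H5 measuring 0.87 Å at the transition state, set against H6-H5 measuring 0.76 Å at the product end of the path. On this distance, the blind forecast of 0.95 Å for H6-H5 at the transition state came out 0.08 Å too long, which counts as a hit. The amine bond to hydrogen starts with N6-H6 measuring 1.02 Å at the reactant end of the path and reaches N6-H6 measuring 1.51 Å at the transition state. The forecast of 1.40 Å for N6-H6 came out 0.11 Å too short, which counts as a hit. The two remaining breaking bonds complete the ring: the saddle point has C5-H5 measuring 1.85 Å and C9-C3 measuring 2.16 Å.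

The motion along the imaginary mode can be divided among these four bonds. In that division, of the stretching of the four forming and breaking bonds in the imaginary mode, C5-H5 makes up 48%, and of the stretching of the four forming and breaking bonds in the imaginary mode, N6-H6 makes up 35%.

The height of the saddle point needs a convention, stated once: unless something else is named, an energy here is an electronic energy at ωB97M-V/def2-TZVP on geometries from B3LYP-D3(BJ)/def2-SVP in the gas phase, and a barrier is counted from the minimum at the reactant end of the path. The products' side is described by a reaction energy in electronic energy between the minima at the two ends of the path at ωB97M-V/def2-TZVP//B3LYP-D3(BJ)/def2-SVP in the gas phase that comes to 73.3 kcal/mol. For the climb itself the calculation gives a barrier of 115.8 kcal/mol in electronic energy above the minimum at the reactant end of the path at ωB97M-V/def2-TZVP//B3LYP-D3(BJ)/def2-SVP in the gas phase. As to this energy, the blind forecast of 62.0 kcal/mol for the barrier in electronic energy above the minimum at the reactant end of the path at ωB97M-V/def2-TZVP//B3LYP-D3(BJ)/def2-SVP in the gas phase came out 53.8 kcal/mol too low.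

What remains is how far each bond has changed at the saddle point, which calls for a second convention: the bond orders are of Wiberg's kind, in the IAO basis and the charges are IAO charges, at B3LYP-D3(BJ)/def2-SVP. For the hydrogen pair, H6-H5 stands at 66% of its change in bond order at the transition state, and N6-H6 stands at 71% of its change in bond order. For the two bonds to carbon, C5-H5 stands at 81% of its change in bond order, and C9-C3 stands at 64% of its change in bond order. The guess that the hydrogen on the imine carbon would be the less willing partner does not hold at the saddle point: C5-H5 is further broken than N6-H6. The two bonds that only change order are found with a bond order of 1.51 for C3-C5 and a bond order of 1.61 for C9-N6. Along the path the bonds change in one stage. On average the four forming and breaking bonds stand at 71% of their change in bond order at the transition state. With regard to the place of the saddle point on the path, the blind forecast that the transition state would be central does not hold: this is a late transition state.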